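Two bonds have to be made in `O=C(c1ccc([C:3]#[N+:1][S-:5])cc1)C(F)(F)F.C[CH:6]=[CH2:8]>>C[C@H:6]1[C:3](c2ccc(C(=O)C(F)(F)F)cc2)=[N:1][S:5][CH2:8]1`: C3-C6 and S5-C8. C6-C8 drops to a single bond, and C3-N1, drawn as a triple bond on the left, stands as a double bond on the right. The product holds a ring of five atoms. The methyl group stays on C6, and the benzene ring with its trifluoroacetyl group stays on C3. The step drawn here, read from left to right, is a 1,3-dipolar cycloaddition of a nitrile sulfide to an alkene.

How high is the barrier of this step? One saddle point can be quoted as several numbers, all correct: which kind of energy is meant, and from which starting point is it counted?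

The level is ωB97M-V/def2-TZVP//B3LYP-D3(BJ)/def2-SVP in the gas phase and the energies are given in electronic energy, unless something else is named; a barrier is counted from the separated molecules. The saddle point carries a 9.8 kcal/mol barrier in electronic energy above the separated molecules at ωB97M-V/def2-TZVP//B3LYP-D3(BJ)/def2-SVP in the gas phase. Zero-point energy comes next, with a 10.9 kcal/mol barrier in electronic energy with zero-point energy above the separated molecules at ωB97M-V/def2-TZVP//B3LYP-D3(BJ)/def2-SVP in the gas phase. Enthalpy then gives a 10.3 kcal/mol barrier in enthalpy above the separated molecules at ωB97M-V/def2-TZVP//B3LYP-D3(BJ)/def2-SVP in the gas phase. Free energy follows with a 23.2 kcal/mol barrier in free energy (harmonic, 1 atm) above the separated molecules at ωB97M-V/def2-TZVP//B3LYP-D3(BJ)/def2-SVP in the gas phase. The treatment of low modes after Grimme places the entropy of each vibration between that of a harmonic oscillator and that of a free rotor, the softer the vibration the closer to the rotor, and leaves zero-point energy and enthalpy harmonic. That treatment yields a 23.8 kcal/mol barrier in free energy (low modes after Grimme, 1 atm) above the separated molecules at ωB97M-V/def2-TZVP//B3LYP-D3(BJ)/def2-SVP in the gas phase. A change of standard state gives a 21.3 kcal/mol barrier in free energy (harmonic, 1 M) above the separated molecules at ωB97M-V/def2-TZVP//B3LYP-D3(BJ)/def2-SVP in the gas phase. Under that standard state, the low modes after Grimme give a 21.9 kcal/mol barrier in free energy (low modes after Grimme, 1 M) above the separated molecules at ωB97M-V/def2-TZVP//B3LYP-D3(BJ)/def2-SVP in the gas phase.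

From where is the barrier counted? Up to here the zero has been the separated molecules; the two partners also form a complex, and a count can start there. Here the calculation has a 15.2 kcal/mol barrier in electronic energy above the complex of the two partners at ωB97M-V/def2-TZVP//B3LYP-D3(BJ)/def2-SVP in the gas phase. For free energy the same zero carries a 16.9 kcal/mol barrier in free energy (low modes after Grimme, 1 atm) above the complex of the two partners at ωB97M-V/def2-TZVP//B3LYP-D3(BJ)/def2-SVP in the gas phase. How far apart do the two zeros lie? Counted from the complex of the two partners the barrier in electronic energy at B3LYP-D3(BJ)/def2-SVP in the gas phase is 7.0 kcal/mol higher than counted from the separated molecules. One caution: in a basis of this size each partner borrows the other's basis functions once the two are close, which lowers the complex and the transition state by a few kcal/mol against the separated molecules (basis-set superposition).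

The path ends at `C[C@@H]1CSN=C1c1ccc(C(=O)C(F)(F)F)cc1`, the ring drawn on the right. The step closes with a -48.5 kcal/mol reaction energy in electronic energy between the minima at the two ends of the path at ωB97M-V/def2-TZVP//B3LYP-D3(BJ)/def2-SVP in the gas phase. Beside it stands a -38.2 kcal/mol reaction energy in electronic energy between the minima at the two ends of the path at B3LYP-D3(BJ)/def2-SVP in the gas phase.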